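Start at the reactant end of the path, with the two molecules as drawn. The step on the page is `C/[N:2]=[N+:3](\C)[N-:9]C(=O)C(F)(F)F.CC(=O)O[CH:6]=[CH2:1]>>CC(=O)O[C@H:6]1[N:9](C(=O)C(F)(F)F)[N:3](C)[N:2](C)[CH2:1]1`. The step drawn here, read from left to right, is a 1,3-dipolar cycloaddition of an azimine to an alkene.

Read the left side like any other pair of reagents. The first molecule is a chain of three nitrogens, N2, N3 and N9. N2 carries a methyl group and is double-bonded to N3. N3 carries the second methyl group and the formal positive charge. N9 carries the formal negative charge and is joined to the carbonyl carbon of a trifluoroacetyl group, so the two charges stand on neighbouring atoms. The second molecule is an alkene with two carbons to watch. C6 carries the acetoxy group through its oxygen, and C1 is the methylene end.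

Now the right side. The product holds a five-membered ring of three nitrogens and two carbons, and the substituents from the left side are all still there: the acetoxy group on one ring carbon, the trifluoroacetyl group on a ring nitrogen, and a methyl group on each of the other two nitrogens.

Comparing the two sides tells you what has to happen at the reacting atoms. Two bonds form, N2-C1 and N9-C6. N2-N3 drops to a single bond, and C1-C6 drops to a single bond. The middle atom N3 makes no new bond. The path taken here goes through the exo transition state.

Two conventions come first. The level is B3LYP-D3(BJ)/def2-SVP in the gas phase and the energies are given in electronic energy, unless something else is named; a barrier is counted from the complex of the two partners. The charges are IAO charges and the bond orders are of Wiberg's kind, in the IAO basis.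

The first thing to settle is the position of the top of the path. Where does the transition state lie? The transition state comes at 49% of the stretch of the path in which the bonds change. Look at N2 and C1, and at N9 and C6, at that point: 49% into the stretch of the path in which the bonds change, the electronic energy at B3LYP-D3(BJ)/def2-SVP in the gas phase stands at 19.0 kcal/mol above the complex of the two partners; N2-C1 is 1.98 Å long (bond order 0.48), N9-C6 is 2.22 Å long (0.29).

How far have the bond changes come by then? Judged by how far the bond changes have come, the transition state is early.

And how high is the barrier? The calculation gives a barrier of 19.0 kcal/mol in electronic energy above the complex of the two partners at B3LYP-D3(BJ)/def2-SVP in the gas phase. Beside it stands a barrier of 24.6 kcal/mol in electronic energy above the complex of the two partners at ωB97M-V/def2-TZVP//B3LYP-D3(BJ)/def2-SVP in the gas phase. The path has a single stage.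

Going on along the path, keep your eye on the same atoms, N2 with C1 and N9 with C6: 75% into the stretch of the path in which the bonds change, the electronic energy at B3LYP-D3(BJ)/def2-SVP in the gas phase stands at 5.7 kcal/mol above the complex of the two partners; N2-C1 is 1.57 Å long (bond order 0.90), N9-C6 is 1.98 Å long (0.58). At 75% of that stretch the path is not yet at its end: the energy there lies 26.6 kcal/mol above the minimum at the product end of the path. The step as a whole has a reaction energy of -20.9 kcal/mol in electronic energy between the minima at the two ends of the path at B3LYP-D3(BJ)/def2-SVP in the gas phase.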